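What sits on the reacting atoms as drawn? In `C[O:9][C:8](O)(O)[CH2:1][O:2]N>>C[O:9][CH2:1][C:8](O)(O)[O:2]N`, C8 has four single bonds: to two hydroxy groups, to O9 and to its neighbour C1. O9 is the oxygen of a methoxy group. C1 is a methylene carbon bonded to O2, and O2 bears an amino group through its bond to nitrogen. Both molecules are uncharged as drawn.

In this step, as in every member of its class, two carbon-oxygen bonds form and two carbon-oxygen bonds break; the members are steps that start from one molecule, all from two public data sets and recomputed here. Of a structure only the changing bonds, and which of them have an atom in common, decide on membership; 9 non-hydrogen atoms is the largest member's size.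

Which bonds are these? C8-O9 breaks, and the methoxy group is lost from C8. C1-O2 breaks, and the oxygen with its amino group is lost from C1. C8-O2 forms, and C1-O9 forms, so each oxygen ends up on the carbon that the other one held.

Which atoms make up the reacting core? C1, O2, C8 and O9 form a ring of four atoms at the saddle point.

What is new in the product? C8 now bears O2 with its amino group in place of the methoxy group, and C1 bears O9 with its methyl group in place of O2.

Electronic energies in the gas phase, barriers from the minimum at the reactant end of the path; both levels on geometries from B3LYP-D3(BJ)/def2-SVP.

-4.6 kcal/mol: by so much this step's barrier moves from M06-2X/def2-TZVP, 83.1 kcal/mol, to ωB97M-V/def2-TZVP, 78.5 kcal/mol. The 127 steps of its class computed alike show -5.4 kcal/mol in the median for that change, eight of ten between -6.3 kcal/mol and -3.8 kcal/mol: this step lies inside that span. For a next step of this class computed alike, add the class's median to its barrier at M06-2X/def2-TZVP and allow 1.6 kcal/mol either way for the barrier at ωB97M-V/def2-TZVP: it held in eight of ten or more of these steps. Two distances for this step: 4.6 kcal/mol between its barriers at M06-2X/def2-TZVP and at ωB97M-V/def2-TZVP as they stand, 0.8 kcal/mol once the median is added (77.7 kcal/mol): the latter is within the allowance. The 127 steps counted include this step.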